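Notes to self on this step: `C/[N+:4]([CH2-:6])=[CH:3]/[C:8](C)=O.C/[CH:1]=[CH:7]/CC#N>>C[N:4]1[CH2:6][C@@H:1](C)[C@H:7](CC#N)[C@@H:3]1[C:8](C)=O`.

The forecaster's first thought was that the alkene would be essentially unactivated, with neither its methyl group nor its cyanomethyl group in conjugation with the double bond.

As drawn, from left to right, this step is a 1,3-dipolar cycloaddition of an azomethine ylide to an alkene.

Partner A is `[CH2-:6]/[N+:4](C)=[CH:3]\[C:8](C)=O`, which bears C3, N4, C6 and C8, and partner B is `C/[CH:1]=[CH:7]/CC#N`, which bears C1 and C7.

Reading the drawing atom by atom helps here. N4 carries a methyl group and the formal positive charge, and it is double-bonded to C3. C6 is a bare methylene end on N4 and carries the formal negative charge. C3 also bears the acetyl group, with C8 as its carbonyl carbon. On the alkene, C1 bears the methyl group and C7 bears the cyanomethyl group. Two bonds form, C3-C7 and C6-C1, and C7-C1 and C3-N4 each drop to a single bond. The product has a five-membered ring with one nitrogen in it. The acetyl group and the cyanomethyl group both stay on as side chains of that ring.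

The forecaster reasoned that the acetyl group would pull charge away from C3. It expected the larger coefficient on the bare methylene end at C6. The forecaster concluded that C6-C1 should be shorter and more developed than C3-C7. It expected the difference between the two bonds to stay moderate because the alkene would offer no strong acceptor. Both lengths were expected to sit near ordinary values for forming bonds of this kind. The forecaster pictured a transition state neither early nor late but central. It thought the barrier would depend mainly on the intrinsic nucleophilicity of the ylide and not on a strong electronic match. It expected the loss of translational and rotational entropy to add to the electronic barrier when two molecules come together.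

Now the calculation, geometry to begin with. The transition state on this path is endo, with methyl as the reference group, and has the acetyl carbonyl group s-cis to the reacting C3-N4 double bond. How long are the forming bonds there? The optimised structure has C3-C7 at 2.68 Å at the transition state.

The forecast of 2.38 Å for C3-C7 turned out 0.30 Å too short.

The same structure has C6-C1 at 2.09 Å.

The forecast of 2.20 Å for C6-C1 turned out 0.11 Å too long, which counts as a hit.

The product end of the path has C3-C7 at 1.54 Å at the product end of the path and C6-C1 at 1.56 Å.

The bond orders are of Wiberg's kind, in the IAO basis and the charges are IAO charges, at B3LYP-D3(BJ)/def2-SVP. How far have the two new bonds come at the saddle point? The computed structure carries a bond order of 0.21 for C3-C7 at the transition state and a bond order of 0.43 for C6-C1. Put as progress, C3-C7 has made 22% of its change in bond order, and C6-C1 has made 45% of its change in bond order. On average the two forming bonds stand at 33% of their change in bond order.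

The blind forecast that the transition state would be central does not hold: this is an early transition state.

Elsewhere in the skeleton the saddle point has a bond order of 1.50 for C7-C1 at the transition state, a bond order of 1.20 for C3-C8 and a bond order of 1.30 for C6-N4. The two forming bonds compare like this: C6-C1 is further along than C3-C7 at the transition state, with a synchronicity of 0.66 at the transition state. On the sequence along the path, along the path C6-C1 changes before C3-C7, and along the path the bonds change in one stage.

The motion across the saddle point is next. The saddle point has a single imaginary frequency of 336i cm-1. Of the stretching of the two forming bonds in the imaginary mode, C6-C1 makes up 81%.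

What about the frontier orbitals? Partner A has the HOMO of partner A at -5.2 eV at B3LYP-D3(BJ)/def2-SVP, and partner B has the LUMO of partner B at 0.1 eV at B3LYP-D3(BJ)/def2-SVP. The gap from the HOMO of partner A to the LUMO of partner B at B3LYP-D3(BJ)/def2-SVP, 5.3 eV, is smaller than the gap from the HOMO of partner B to the LUMO of partner A at B3LYP-D3(BJ)/def2-SVP, 6.0 eV.

Energies come last. Energies are given in free energy (low modes after Grimme, 1 M) at ωB97M-V/def2-TZVP//B3LYP-D3(BJ)/def2-SVP in the gas phase and a barrier is counted from the separated molecules, unless something else is named. Reaching the saddle point costs 11.4 kcal/mol of electronic energy to distort partner A into its transition-state shape at B3LYP-D3(BJ)/def2-SVP in the gas phase. Partner B needs 12.4 kcal/mol of electronic energy to distort partner B into its transition-state shape at B3LYP-D3(BJ)/def2-SVP in the gas phase. Against these stands an electronic interaction energy of -22.1 kcal/mol between the two distorted partners at the transition state at B3LYP-D3(BJ)/def2-SVP in the gas phase. Across the whole step the calculation has a reaction energy that comes to -38.4 kcal/mol in free energy (low modes after Grimme, 1 M) between the separate, relaxed molecules of the two sides at ωB97M-V/def2-TZVP//B3LYP-D3(BJ)/def2-SVP in the gas phase.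

And the height of the saddle point? On the geometries optimised at B3LYP-D3(BJ)/def2-SVP, the saddle point's and those of the minima on both sides, the barrier in free energy (low modes after Grimme, 1 M) above the separated molecules in the gas phase comes to 15.4 kcal/mol at B3LYP-D3(BJ)/def2-SVP, 25.5 kcal/mol at B3LYP/6-31G(d), 14.2 kcal/mol at PBE0-D3(BJ)/def2-SVP, 17.5 kcal/mol at ωB97X-D/def2-SVP and 21.1 kcal/mol at ωB97M-V/def2-TZVP.

The blind forecast of 25.0 kcal/mol for the barrier in free energy (low modes after Grimme, 1 M) above the separated molecules at ωB97M-V/def2-TZVP//B3LYP-D3(BJ)/def2-SVP in the gas phase turned out 3.9 kcal/mol too high.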